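`CC(=O)/[CH:3]=[N+:2](/C)[O-:7].COC(=O)CC[C:1]#[CH:5]>>COC(=O)CC[C:1]1=[CH:5][C@H:3](C(C)=O)[N:2](C)[O:7]1`

`CC(=O)/[CH:3]=[N+:2](/C)[O-:7].c1cncc(C[C:1]#[CH:5])c1>>CC(=O)[C@H:3]1[N:2](C)[O:7][C:1](Cc2cccnc2)=[CH:5]1`

Read from left to right, both reactions drawn here are of one class: each is a 1,3-dipolar cycloaddition of a nitrone to an alkyne.

A single group separates the two reactions, and it stands on the alkyne: the methylene carbon attached to C1 carries a (methoxycarbonyl)methyl group in the (methoxycarbonyl)methyl member and a 3-pyridyl group in the 3-pyridyl member. The first of these groups is a methylene unit that ends in a methyl ester; the second is a pyridine ring joined through its carbon at position three. The changed group stands on neither reacting carbon, but on an atom next to one: the methylene carbon lies between it and C1. The alkyne is terminal in both members, with a hydrogen on C5 and the triple bond C5-C1. The nitrone is the same molecule in both reactions. Its N2 carries a formal positive charge, a methyl group and O7, which carries a formal negative charge, and N2 is doubly bonded to C3, which bears a hydrogen and an acetyl group. In each reaction, C3-C5 and O7-C1 form, and no bond breaks as drawn. C3-N2 drops to a single bond, and C5-C1 is left as a double bond. Each product holds a ring of five atoms, running O7, N2, C3, C5, C1, with the methyl group on N2, the acetyl group on the new stereocentre C3, and the side chain on C1.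

Electronic energy and the gas phase apply to every barrier here; gaps of 1.0 kcal/mol or less are left uncalled; either member's barrier starts from the separated molecules; each structure is the one optimised at B3LYP-D3(BJ)/def2-SVP, whatever the level of its energy.

For the (methoxycarbonyl)methyl member the barrier at B3LYP-D3(BJ)/def2-SVP is 5.6 kcal/mol, for the 3-pyridyl member it is 4.9 kcal/mol: 0.7 kcal/mol apart, and so too close to call.

At B3LYP-D3(BJ)/def2-TZVP one finds a barrier of 11.4 kcal/mol for the (methoxycarbonyl)methyl member and of 10.0 kcal/mol for the 3-pyridyl member; the gap is 1.4 kcal/mol, and the lower barrier is the 3-pyridyl member's.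

Between B3LYP-D3(BJ)/def2-SVP and B3LYP-D3(BJ)/def2-TZVP the two barriers move by +5.8 kcal/mol (the (methoxycarbonyl)methyl member) and +5.1 kcal/mol (the 3-pyridyl member); the gap, the 3-pyridyl member's barrier less the (methoxycarbonyl)methyl member's, goes from -0.7 kcal/mol to -1.4 kcal/mol: a move of 0.7 kcal/mol.

With 438 pairs of 420 reactions of this class counted, by size, the median move is 4.9 kcal/mol for a barrier and 0.4 kcal/mol for a gap, and eight gaps of ten move by 0.8 kcal/mol or less; taken over the 285 pairs whose gap is called at B3LYP-D3(BJ)/def2-SVP: the same order at B3LYP-D3(BJ)/def2-TZVP in 253, the other order in none, too close to call in 32; the class's count takes in this pair too.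

Turning to a further pair of the class, the gap at B3LYP-D3(BJ)/def2-SVP stands for the gap at B3LYP-D3(BJ)/def2-TZVP, give or take 0.8 kcal/mol in eight cases of ten; against a gap's 0.4 kcal/mol, a barrier's own median move is 4.9 kcal/mol: twice as much or more; none of these numbers says how accurate either level is.

For this pair the gap's move is 0.7 kcal/mol: within the 0.8 kcal/mol that covers eight cases of ten; and an order that cannot be called at B3LYP-D3(BJ)/def2-SVP is called at B3LYP-D3(BJ)/def2-TZVP: the lower barrier is the 3-pyridyl member's.

How often such an estimate holds was counted on some computed cases of the class; for further cases it may hold less often.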